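`CC[C:6](=O)[O:5]/[C:1](C)=[N:7]/C(OC)OC`

What happens to the barrier of this acyl shift when the dimethoxymethyl group on N7 is swapped for an isobutyl group?

Let us begin with what the drawing shows, before any energy comes in. The dimethoxymethyl member runs as `CC[C:6](=O)[O:5]/[C:1](C)=[N:7]/C(OC)OC>>CC[C:6](=O)[N:7](C(OC)OC)[C:1](C)=[O:5]`. C1 carries a methyl group, a double bond to N7 and a single bond to O5. O5 joins C1 to the carbonyl carbon C6, which bears an ethyl group. Reading across the arrow, N7-C6 forms and O5-C6 breaks, while C1-O5 rises to a double bond and C1-N7 drops to a single bond. The other member is `CC[C:6](=O)[O:5]/[C:1](C)=[N:7]/CC(C)C`, with an isobutyl group in that position on N7. The one change therefore sits directly on an atom that takes on a new bond. In the dimethoxymethyl group, the carbon attached to N7 bears two oxygen atoms. In the isobutyl group, that carbon is a plain methylene, and the branch point is the next carbon along.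

The forecaster reasoned that the alkyl group would leave the lone pair of N7 available for attack on C6. The forecaster argued that the two oxygens would pull electron density away from N7 and make it a poorer nucleophile. The forecaster pictured positive character developing on nitrogen at the transition state, and it judged that an electron-poor substituent should destabilize that. The forecaster concluded that the isobutyl member would have the lower barrier and that a definite gap would separate the two.

Energies are given in electronic energy at ωB97M-V/def2-TZVP//B3LYP-D3(BJ)/def2-SVP in the gas phase and a barrier is counted from the reactant at its lowest located minimum, unless something else is named. The blind forecast that the isobutyl member would have the lower barrier does not hold: the barrier in electronic energy above the reactant at its lowest located minimum at ωB97M-V/def2-TZVP//B3LYP-D3(BJ)/def2-SVP in the gas phase for the isobutyl member, 19.4 kcal/mol, is higher than that for the dimethoxymethyl member, 16.6 kcal/mol. On the size of the gap, the blind forecast of 2.0 kcal/mol for the gap by which the isobutyl member would lie below the other, both barriers taken in electronic energy above the reactant at its lowest located minimum at ωB97M-V/def2-TZVP//B3LYP-D3(BJ)/def2-SVP in the gas phase, came out 4.8 kcal/mol too large. Setting the two members side by side, the barrier in electronic energy above the reactant at its lowest located minimum at ωB97M-V/def2-TZVP//B3LYP-D3(BJ)/def2-SVP in the gas phase of the isobutyl member lies 2.8 kcal/mol above that of the dimethoxymethyl member.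

Now look at each transition state in turn. The varied group stands on N7. The bond to ask about now is N7-C6, the new bond at that atom. N7-C6 at the transition state of the dimethoxymethyl member, 1.92 Å, is longer than that bond at the transition state of the isobutyl member, 1.87 Å. The other bond at C6 is O5-C6, the one on its way out. O5-C6 at the transition state of the dimethoxymethyl member, 1.78 Å, is longer than that bond at the transition state of the isobutyl member, 1.74 Å.

Bond orders are Wiberg bond orders in the IAO basis, at B3LYP-D3(BJ)/def2-SVP. The two members are about the same in the share of its change in bond order that N7-C6 has made and the share of its change in bond order that O5-C6 has made, all at the transition state. As for the place of the saddle point on the path, the transition state is central in both members.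

Where does the step end? The dimethoxymethyl member arrives at `CC[C:6](=O)[N:7]([C:1](C)=[O:5])C(OC)OC` and the isobutyl member at `CC[C:6](=O)[N:7](CC(C)C)[C:1](C)=[O:5]`, each with N7 carrying both acyl units. The reaction energy in electronic energy between the reactant and the product, each at its lowest located minimum at ωB97M-V/def2-TZVP//B3LYP-D3(BJ)/def2-SVP in the gas phase for the dimethoxymethyl member, -14.4 kcal/mol, and that for the isobutyl member, -14.8 kcal/mol, are about the same.

One last pair of barriers is there for you to set beside the first: the barrier in electronic energy above the reactant at its lowest located minimum at B3LYP-D3(BJ)/def2-SVP in the gas phase for the dimethoxymethyl member, 14.3 kcal/mol, is lower than that for the isobutyl member, 18.1 kcal/mol.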